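`CC(C)(C)C[C@:6]1([O:8]C)[N:7]=[N:5]1`

Sitting on C6, the one carbon of the diazirine `CC(C)(C)C[C@:6]1([O:8]C)[N:7]=[N:5]1`: a methoxy group, bound through O8, and a neopentyl group, bound through its methylene carbon. That methylene carbon is the one atom next to C6 that carries hydrogens, and the next carbon out is quaternary, with three methyl groups on it. The step as drawn: `CC(C)(C)C[C@:6]1([O:8]C)[N:7]=[N:5]1>>CC(C)(C)C[C:6][O:8]C.[N:7]#[N:5]`. As drawn, from left to right, this step is a loss of dinitrogen from a diazirine to a carbene.

Labels to keep straight: C6 is the ring carbon, N5 and N7 are the ring nitrogens, O8 is the methoxy oxygen. The ring is three-membered, one carbon and two nitrogens, with a double bond between the two nitrogens. N5 and N7 carry nothing beyond the ring: each is bonded to C6 and to the other nitrogen, with no hydrogen and no substituent. C6 has four single bonds, to N5, N7, O8 and the methylene carbon, and no hydrogen. Nothing in the reactant bears a formal charge as drawn.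

Two bonds break, C6-N7 and C6-N5, both at the ring carbon, and the drawing shows no bond forming. With those two gone, the ring is gone as well, and the two nitrogens leave as a separate molecule. N7-N5 rises to a triple bond, and that pair of atoms is `N#N`. The other product is `CC(C)(C)C[C:6][O:8]C`, and what is new in it is C6: it bears O8 and the methylene carbon, two bonds in place of four, with no hydrogen and no formal charge as drawn. O8-C6 is drawn as a single bond on both sides of the reaction. The methyl group on O8 and the far end of the neopentyl group stand outside the bonds that change.

In this class one molecule passes through the saddle point; level, geometries and harmonic frequencies: B3LYP-D3(BJ)/def2-SVP; an ideal gas, 298.15 K, 1 atm; barriers count from the reactant at its lowest located minimum. A Gibbs free energy of activation adds to the electronic barrier the changes in zero-point energy, thermal enthalpy and, times minus the temperature, entropy. A correction of -1.3 kcal/mol leads from 27.7 kcal/mol in electronic energy to 26.4 kcal/mol in free energy. 53 reactions counted for the class: a median correction of -2.1 kcal/mol, four in five between -2.8 kcal/mol and -1.3 kcal/mol; here it lies at the upper end of that range. What to try on a further reaction of the class: take off 2.1 kcal/mol, allow a margin of 0.8 kcal/mol; at least four cases in five stayed inside that. 27.7 kcal/mol less 2.1 kcal/mol leaves 25.6 kcal/mol; computed: 26.4 kcal/mol; the gap, 0.8 kcal/mol, lies inside the margin.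

How often such an estimate holds was counted on some computed cases of the class; for further cases it may hold less often.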